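Two bonds have to be made in `C[N:1]=[N+:7]=[N-:5].c1ccc(C[C:6]#[CH:4])nc1>>C[n:1]1[n:7][n:5][c:6](Cc2ccccn2)[cH:4]1`: N1-C4 and N5-C6, and as drawn none has to be broken outright. The bonds N7-N5 and C4-C6 stay on as ring bonds of the product. Which atoms are we joining? N1 is the azide nitrogen that carries the methyl group, N5 is the terminal nitrogen, and N7 stands between them. C4 is the alkyne carbon that carries hydrogen, and C6 is the alkyne carbon that carries the methylene link to the pyridine ring. Each end of the azide meets one end of the triple bond, so a ring closes. You can count it in the product: N1, N7, N5, C6 and C4 make a five-membered ring, with the methyl group on N1 and the methylene link on C6.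

As drawn, from left to right, this step is a 1,3-dipolar cycloaddition of an azide to an alkyne.

Now, what do you want to know about this step? How high is the barrier? What is the reaction energy? And how far does each number differ from one level of theory to the next? Here is how the calculation is set up: the saddle point and the minima on both sides were optimised at B3LYP-D3(BJ)/def2-SVP, and every other level is a single point on those geometries. Here the level is B3LYP-D3(BJ)/def2-SVP in the gas phase, energies are told in electronic energy and a barrier is measured from the separated molecules, save where something else is named.

Start with the level that found the geometries. The calculation finds a 14.9 kcal/mol barrier at B3LYP-D3(BJ)/def2-SVP in the gas phase, in electronic energy, above the separated molecules. For the whole step, you have a -76.0 kcal/mol reaction energy at B3LYP-D3(BJ)/def2-SVP in the gas phase, in electronic energy, between the separate, relaxed molecules of the two sides.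

What does the next level give on the same structures? The saddle point comes out with a 17.6 kcal/mol barrier at PBE0-D3(BJ)/def2-TZVP//B3LYP-D3(BJ)/def2-SVP in the gas phase, in electronic energy, above the separated molecules. The two ends of the step are separated by a -78.8 kcal/mol reaction energy at PBE0-D3(BJ)/def2-TZVP//B3LYP-D3(BJ)/def2-SVP in the gas phase, in electronic energy, between the separate, relaxed molecules of the two sides. And the shift against the geometry's own level? Going from B3LYP-D3(BJ)/def2-SVP to PBE0-D3(BJ)/def2-TZVP//B3LYP-D3(BJ)/def2-SVP, in electronic energy in the gas phase, raises the barrier, counted from the separated molecules, by 2.7 kcal/mol.

One level remains, so take the same three questions again. Single points here yield a 20.4 kcal/mol barrier at ωB97M-V/def2-TZVP//B3LYP-D3(BJ)/def2-SVP in the gas phase, in electronic energy, above the separated molecules. For the whole step, you now read a -75.8 kcal/mol reaction energy at ωB97M-V/def2-TZVP//B3LYP-D3(BJ)/def2-SVP in the gas phase, in electronic energy, between the separate, relaxed molecules of the two sides. What is the shift this time? Going from B3LYP-D3(BJ)/def2-SVP to ωB97M-V/def2-TZVP//B3LYP-D3(BJ)/def2-SVP, in electronic energy in the gas phase, raises the barrier, counted from the separated molecules, by 5.5 kcal/mol.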